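The two molecules are `Cl[C:2]1=[CH:5]CC[CH:8]=[CH:7]1` and `O=C[CH:4]=[CH2:9]`. In the six-membered ring, C2 bears the chlorine and is joined to C5 on one side and to C7 on the other, and C7 is joined to C8. In the open-chain partner, C4 carries the aldehyde group and C9 is a plain methylene end.

Which bonds must change? C5-C4 forms and C8-C9 forms, giving `O=C[C@H:4]1[C@H:5]2CC[C@H:8]([CH:7]=[C:2]2Cl)[CH2:9]1`. C5-C2, C7-C8 and C4-C9 each drop to a single bond, and C2-C7 rises to a double bond. At the saddle point the reacting atoms make a ring of six; its shape is exo, with the aldehyde partner s-cis.

How high should the climb be? The forecaster reasoned that the ring already fixes the four-carbon unit in its reactive shape, so that no price would be paid for reaching it. It thought that the aldehyde group would ease the attack by bringing down the empty orbital of its partner. The forecaster expected the exo, s-cis arrangement to cost somewhat above the best possible path. For the reaction energy, the forecaster argued that two pi bonds would be traded for two sigma bonds, and it reasoned that the bicyclic frame would take back part of the release.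

A convention is needed now: energies are given in electronic energy at ωB97M-V/def2-TZVP//B3LYP-D3(BJ)/def2-SVP in the gas phase, unless something else is named, and a barrier is counted from the separated molecules. The calculation gives a barrier in electronic energy above the separated molecules at ωB97M-V/def2-TZVP//B3LYP-D3(BJ)/def2-SVP in the gas phase that comes to 18.3 kcal/mol. On the height of the saddle point: the blind forecast of 20.0 kcal/mol for the barrier in electronic energy above the separated molecules at ωB97M-V/def2-TZVP//B3LYP-D3(BJ)/def2-SVP in the gas phase lies 1.7 kcal/mol over the calculated value and counts as a hit. The product side is reached with a -38.0 kcal/mol reaction energy in electronic energy between the separate, relaxed molecules of the two sides at ωB97M-V/def2-TZVP//B3LYP-D3(BJ)/def2-SVP in the gas phase. The blind forecast of -30.0 kcal/mol for the reaction energy in electronic energy between the separate, relaxed molecules of the two sides at ωB97M-V/def2-TZVP//B3LYP-D3(BJ)/def2-SVP in the gas phase lies 8.0 kcal/mol over the calculated value.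

What does the same saddle point look like in other kinds of energy? With vibrations at rest included, going from electronic energy to electronic energy with zero-point energy at B3LYP-D3(BJ)/def2-SVP in the gas phase raises the barrier, counted from the separated molecules, by 2.1 kcal/mol. As for heat content, going from electronic energy to enthalpy at B3LYP-D3(BJ)/def2-SVP in the gas phase raises the barrier, counted from the separated molecules, by 1.3 kcal/mol.

The free energy of activation is the difference in free energy between the saddle point and the starting molecules, the quantity that enters the exponent of a rate expression. Computed for this step, going from electronic energy to free energy (harmonic, 1 atm) at B3LYP-D3(BJ)/def2-SVP in the gas phase raises the barrier, counted from the separated molecules, by 15.2 kcal/mol. With the low modes treated differently, going from electronic energy to free energy (low modes after Grimme, 1 atm) at B3LYP-D3(BJ)/def2-SVP in the gas phase raises the barrier, counted from the separated molecules, by 15.6 kcal/mol. Changing the standard state as well leaves a barrier in free energy (low modes after Grimme, 1 M) above the separated molecules at ωB97M-V/def2-TZVP//B3LYP-D3(BJ)/def2-SVP in the gas phase that comes to 32.0 kcal/mol.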